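We begin with the bonds to be made and broken in `C[C@:4]1(c2ccco2)[CH:2]=[CH:9][C:7]1=O>>C/[C:4](c1ccco1)=[CH:2]\[CH:9]=[C:7]=O`: C7-C4 breaks, and no new bond has to form between atoms that are apart. The drawing also changes bonds along the ring. C2-C4 rises to a double bond. C9-C2 drops to a single bond. C7-C9 rises to a double bond.

As drawn, from left to right, this step is an electrocyclic ring opening of a cyclobutenone to a vinylketene.

Let us look at what sits on the reacting atoms. The reactant is a four-membered ring. C4 bears a methyl group and a furan ring, and C7 bears the carbonyl oxygen. On the right of the arrow, C4 still bears both groups, C7 keeps its oxygen, and the atoms C4, C2, C9 and C7 stand in an open chain.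

What do we want to know about the path between these two structures? How long is C7-C4 at the saddle point, and what has become of the bonds next to it? Where does the saddle point lie between the two ends? How high is it, and where does the step end?

Take the length of the breaking bond. The calculation has C7-C4 measuring 1.60 Å at the reactant end of the path, and then C7-C4 measuring 2.13 Å at the transition state.

The charges are IAO charges and the bond orders are of Wiberg's kind, in the IAO basis, at B3LYP-D3(BJ)/def2-SVP. What remains of this bond at the saddle point? We find a bond order of 0.37 for C7-C4 at the transition state. And the bonds along the chain? Here we read a bond order of 1.23 for C2-C4, a bond order of 1.31 for C7-C9 and a bond order of 1.48 for C9-C2.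

C7-C4 stands at 60% of its change in bond order. As for its place on the path, this is a late transition state. Along the path the bonds change in one stage.

Does charge pass between the two atoms as they part? On the carbonyl carbon we see a charge of 0.38 e on C7 at the reactant end of the path and a charge of 0.39 e on C7 at the transition state. At the other end of the bond we see a charge of -0.02 e on C4 at the reactant end of the path and a charge of -0.07 e on C4 at the transition state.

That leaves the energy. Our convention is this: energies are given in electronic energy at ωB97M-V/def2-TZVP//B3LYP-D3(BJ)/def2-SVP in the gas phase, unless something else is named, and a barrier is counted from the minimum at the reactant end of the path. For the climb to the saddle point, the calculation gives a barrier in electronic energy above the minimum at the reactant end of the path at ωB97M-V/def2-TZVP//B3LYP-D3(BJ)/def2-SVP in the gas phase that comes to 26.3 kcal/mol. The step ends with a reaction energy in electronic energy between the minima at the two ends of the path at ωB97M-V/def2-TZVP//B3LYP-D3(BJ)/def2-SVP in the gas phase that comes to -5.6 kcal/mol.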